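`COC(=O)[C@@:1]12[C@@H](C)[C@H](CO)[C@@H:5]([CH:2]=[CH:6]1)[O:8][C:7]2=O`

Notes to self, reading from the drawing. C1 is quaternary: it carries the methyl ester, the lactone carbonyl carbon C7, the alkene carbon C6 and the ring carbon with the methyl group. C5 carries the lactone oxygen O8, the alkene carbon C2 and the ring carbon with the hydroxymethyl group. C2 and C6 share the double bond of the six-membered ring, and the C7-O8 bridge ties C1 to C5 across that ring.

The step as drawn: `COC(=O)[C@@:1]12[C@@H](C)[C@H](CO)[C@@H:5]([CH:2]=[CH:6]1)[O:8][C:7]2=O>>COC(=O)[C:1]1=[CH:6][CH:2]=[CH:5][C@@H](CO)[C@@H]1C.O=[C:7]=[O:8]`

Two bonds break, C1-C7 and C5-O8. C7 and O8 leave as carbon dioxide. C1-C6, C2-C5 and C7-O8 each rise to a double bond, and C6-C2 drops to a single bond. The ester on C1 ends up on the new diene.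

The step drawn here, read from left to right, is a retro-Diels-Alder loss of carbon dioxide from the bicyclic adduct of a 2-pyrone and an alkene.

From the structures alone, the forecaster reasoned that carbon dioxide should be an excellent fragment to lose. It thought that conjugation with the ester on C1 should stabilise the new diene. It guessed a figure for the barrier from these features. The forecaster reasoned that breaking C1-C7 would leave a carbanion-like centre on C1 for the ester to stabilise. The forecaster expected C1-C7 to lengthen earlier and C5-O8 to follow. The forecaster pictured a single asynchronous transition state on a path in one stage. It judged that transition state to be central.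

Now the path itself. Barriers are counted from the minimum at the reactant end of the path; unless something else is named they are given in electronic energy, in the gas phase, at B3LYP-D3(BJ)/def2-SVP. By bond order is meant the Wiberg bond order in the IAO basis, by charge the IAO charge.

Watch C1-C7 and C5-O8 here: 24% into the stretch of the path in which the bonds change, the electronic energy at B3LYP-D3(BJ)/def2-SVP in the gas phase stands at 19.3 kcal/mol above the minimum at the reactant end of the path; C1-C7 is 1.59 Å long (bond order 0.84), C5-O8 is 1.90 Å long (0.60).

Where does the transition state lie? The transition state lies at 52% of the stretch of the path in which the bonds change. The blind forecast that the transition state would be central holds: judged by how far the bond changes have come at the transition state, 55% on average (under 40% early, over 60% late), the transition state is central; the per cent of the stretch says where it lies on the way, which is another measure.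

For the height of the climb, the calculation gives a barrier of 36.2 kcal/mol in electronic energy above the minimum at the reactant end of the path at ωB97M-V/def2-TZVP//B3LYP-D3(BJ)/def2-SVP in the gas phase. Beside it stands a barrier of 28.3 kcal/mol in electronic energy above the minimum at the reactant end of the path at B3LYP-D3(BJ)/def2-SVP in the gas phase. The blind forecast of 30.0 kcal/mol for the barrier in electronic energy above the minimum at the reactant end of the path at B3LYP-D3(BJ)/def2-SVP in the gas phase was 1.7 kcal/mol too high, which counts as a hit.

Do C1-C7 and C5-O8 change together or one after the other? The blind forecast that C1-C7 would change before C5-O8 along the path does not hold: along the path C1-C7 lags behind C5-O8. Bond by bond, C1-C7 is half changed at 60% of the stretch of the path in which the bonds change, while C5-O8 is half changed at 37% of that stretch.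

As for the number of stages, the blind forecast that the path would run in one stage holds: the path runs in one stage.

Turn again to C1-C7 and C5-O8: 77% into the stretch of the path in which the bonds change, the electronic energy at B3LYP-D3(BJ)/def2-SVP in the gas phase stands at 20.7 kcal/mol above the minimum at the reactant end of the path; C1-C7 is 2.12 Å long (bond order 0.24), C5-O8 is 2.38 Å long (0.07).

The point at 77% of that stretch is not the path's end: its energy stands 36.4 kcal/mol above the minimum at the product end of the path. The calculation gives a -15.7 kcal/mol reaction energy in electronic energy between the minima at the two ends of the path at B3LYP-D3(BJ)/def2-SVP in the gas phase.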